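Two bonds have to be broken in `C[n:7]1[n:1][n:6][c:9](-c2ccc(-c3cccc(Cl)c3)cc2)[n:2]1>>C[N-:7][N+:2]#[C:9]c1ccc(-c2cccc(Cl)c2)cc1.[N:1]#[N:6]`: C9-N6 and N7-N1. The step drawn here, read from left to right, is a loss of dinitrogen from a 2-substituted tetrazole to a nitrile imine.

The reactant is a five-membered ring of four nitrogen atoms and one carbon atom, C9, in which N7 has N1 and N2 as neighbours, N1 is bonded to N6, and N6 and N2 are the two neighbours of C9. N7 carries a methyl group, while N1, N6 and N2 bear no substituent. C9 carries a benzene ring, and the para position of that ring bears a second benzene ring with a chlorine atom meta to the bond between the two rings. The two bonds to be broken end at N6 and N1, and these two atoms leave as a molecule of dinitrogen, joined to each other by a triple bond. Every bond between reacting atoms in the products joins two atoms that are already neighbours in the reactant, so no reacting atom acquires a new partner. In the other product, an open chain, N2 stands between N7 and C9. C9-N2 is drawn there as a triple bond, N2 bears a formal positive charge and N7 a formal negative charge, whereas the reactant is drawn with no formal charges. C9 has two neighbours in this product, N2 and a carbon of the benzene ring, and N7 has two, N2 and the methyl carbon.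

Each barrier stands above the reactant at its lowest located minimum; the geometries are those optimised in the gas phase, and a solvent model enters by single-point energies on them; barriers are told in electronic energy, at B3LYP-D3(BJ)/def2-SVP. This step's barrier is 47.3 kcal/mol in a conductor-like polarizable continuum model of acetonitrile and 48.5 kcal/mol in the SMD (solvation model based on density) continuum model of acetonitrile; that makes a shift of +1.2 kcal/mol. Across the 274 steps counted in this class, eight of ten shifts lie from +0.7 kcal/mol to +1.3 kcal/mol, around a median of +1.1 kcal/mol; this step is one of the counted; it lies within that span. With a further step of the class in view, to get the barrier in the SMD model of acetonitrile, add 1.1 kcal/mol to the one in the conductor-like model of acetonitrile; the margin that goes with the estimate is 0.4 kcal/mol, the span's greatest distance from the median; such a margin leaves each model's own error aside. Carried out on this step, the rule gives 47.3 kcal/mol plus 1.1 kcal/mol, that is 48.4 kcal/mol; in the SMD model of acetonitrile the calculation finds 48.5 kcal/mol, and that leaves 0.1 kcal/mol, inside the margin; without the 1.1 kcal/mol of the rule the gap is 1.2 kcal/mol.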